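`COC(=O)C[C:9]#[N+:3][S-:6].COC[CH:2]=[CH2:1]`

Which bonds have to be made and broken between C9, C2, S6 and C1? Start from the drawing: `COC(=O)C[C:9]#[N+:3][S-:6].COC[CH:2]=[CH2:1]>>COC[C@H:2]1[C:9](CC(=O)OC)=[N:3][S:6][CH2:1]1`. As drawn, from left to right, this step is a 1,3-dipolar cycloaddition of a nitrile sulfide to an alkene.

The nitrile sulfide is a short chain: S6 carries the formal negative charge, N3 carries the formal positive charge, and N3 is joined to C9 by a triple bond. C9 also bears a methylene group, which leads on to a methyl ester. The alkene partner is an allyl methyl ether: C1 is its terminal methylene end, and C2 carries one hydrogen and a methoxymethyl group. The product side is one neutral molecule, with a five-membered ring of three carbons, one nitrogen and one sulfur. Two bonds are new: C9-C2 forms between the nitrile carbon and the inner alkene carbon, and S6-C1 forms between sulfur and the terminal carbon. No pair of atoms comes apart. C2-C1 drops to a single bond, and C9-N3, drawn triple on the left, is drawn double in the ring on the right. Both formal charges are gone. C2 is a stereocentre in the product, drawn as one configuration, with hydrogen, the methoxymethyl group, C9 and C1 around it.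

Each reaction energy is taken between the separate, relaxed molecules of the two sides; both levels are run on one set of geometries, from B3LYP-D3(BJ)/def2-SVP; all energies are electronic energies in the gas phase. For this step the calculation gives a reaction energy of -50.2 kcal/mol at B3LYP-D3(BJ)/def2-SVP and of -45.8 kcal/mol at B3LYP-D3(BJ)/def2-TZVP: a shift of +4.4 kcal/mol. Within the class, over 792 counted steps, the shift has a median of +3.6 kcal/mol, eight of ten from +2.7 kcal/mol to +4.7 kcal/mol; among those counted, this step lies inside that span. As to a further step of the class, the class's rule gives its reaction energy at B3LYP-D3(BJ)/def2-TZVP as the one at B3LYP-D3(BJ)/def2-SVP plus 3.6 kcal/mol, usually to within 1.1 kcal/mol (how far the span above reaches from its median); the margin tells how well the one level can stand in for the other in this class, not how accurate either is. Applied to this step, the rule turns -50.2 kcal/mol into -46.6 kcal/mol (plus 3.6 kcal/mol), where B3LYP-D3(BJ)/def2-TZVP gives -45.8 kcal/mol, 0.8 kcal/mol away, inside the margin.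

How often such an estimate holds was counted on some computed cases of the class; for further cases it may hold less often.

This step's reaction energy is better taken from ωB97M-V/def2-TZVP, which on the same geometries gives -56.7 kcal/mol.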